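Good, look at the two partners as drawn. In `C=CC[N+:4](=[CH2:3])[O-:1]` the nitrogen N4 carries an allyl group, a double bond to the methylene carbon C3 and a single bond to O1. N4 bears a formal positive charge and O1 a formal negative charge. The allyl group has a carbon-carbon double bond of its own, and that one stays as drawn. In `CC(=O)N(C)[CH:2]=[CH2:9]` the two ends of the vinyl unit differ. C2 bears an amide nitrogen, which in turn carries a methyl and an acetyl group, and C9 is a plain methylene end.

Here is the whole step: `C=CC[N+:4](=[CH2:3])[O-:1].CC(=O)N(C)[CH:2]=[CH2:9]>>C=CC[N:4]1[CH2:3][C@H:2](N(C)C(C)=O)[CH2:9][O:1]1`.

As drawn, from left to right, this step is a 1,3-dipolar cycloaddition of a nitrone to an alkene.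

Now read off what must change. C3-C2 forms and O1-C9 forms, so each end of the unit C3, N4, O1 gains a new partner. C3-N4 drops to a single bond, and C2-C9 drops to a single bond. The formal charges on N4 and O1 are gone on the right of the arrow. The product holds a ring of five atoms, with its oxygen bonded to its nitrogen. C2 sits in that ring between C3 and C9, and the amide nitrogen stays attached to it. This path is the exo one.

Three matters stay open for you: where the transition state lies, how high it is, and how far the new bonds have come there. You need the terms of the calculation for these. For all that comes, the level is B3LYP-D3(BJ)/def2-SVP in the gas phase, the energies are given in electronic energy and a barrier is counted from the complex of the two partners, unless something else is named. In the same way, the charges are IAO charges and the bond orders are of Wiberg's kind, in the IAO basis.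

Begin with the pair C3 and C2, and the pair O1 and C9. 24% of the way along the stretch of the path in which the bonds change, the electronic energy at B3LYP-D3(BJ)/def2-SVP in the gas phase lies 11.4 kcal/mol above the complex of the two partners; C3-C2 measures 2.49 Å (bond order 0.11), O1-C9 measures 2.34 Å (0.12).

Where does the transition state lie? The transition state is reached at 54% of the stretch of the path in which the bonds change.

How high is it? The calculation gives a 19.0 kcal/mol barrier at B3LYP-D3(BJ)/def2-SVP in the gas phase, in electronic energy, above the complex of the two partners, and right beside it stands a 21.5 kcal/mol barrier at ωB97M-V/def2-TZVP//B3LYP-D3(BJ)/def2-SVP in the gas phase, in electronic energy, above the complex of the two partners.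

How far have the two new bonds come at that point? At the transition state the two forming bonds stand, on average, at 44% of their change in bond order; under 40% counts as early and over 60% as late, so it is central; the per cent of the stretch measures something else, the place on the way. The path runs in one stage.

Past the transition state, look again at the two new bonds, C3-C2 and O1-C9. 96% of the way along the stretch of the path in which the bonds change, the electronic energy at B3LYP-D3(BJ)/def2-SVP in the gas phase lies 7.3 kcal/mol below the complex of the two partners; C3-C2 measures 1.65 Å (bond order 0.90), O1-C9 measures 1.60 Å (0.87).

From the point at 96% of that stretch the energy has 10.4 kcal/mol yet to fall to the minimum at the product end of the path. For the whole step the calculation arrives at a -17.7 kcal/mol reaction energy at B3LYP-D3(BJ)/def2-SVP in the gas phase, in electronic energy, between the minima at the two ends of the path.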